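Look at the board with me: `COC(OC)[c:7]1[n:1][s:8][c:6](=O)[o:5]1>>COC(OC)[C:7]#[N+:1][S-:8].O=[C:6]=[O:5]`. The forecaster reasoned that the great stability of carbon dioxide should pull this step along. It argued that the other fragment would be a high-energy species and would give some of that pull back.

Now read the structures for yourself. The ring has five atoms: C7, N1, S8, C6 and O5. C6 bears the carbonyl oxygen, and C7 bears the dimethoxymethyl group. Two bonds break, C7-O5 and S8-C6. On the right, C7 and N1 are joined by a triple bond, and C6 and O5 stand in carbon dioxide. S8 sits at the end of the chain with a formal negative charge, and N1 has a formal positive charge. The step drawn here, read from left to right, is a loss of carbon dioxide from a 1,3,4-oxathiazol-2-one to a nitrile sulfide.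

How high should the barrier be? The forecaster judged that it should resemble the barriers of reactions that need heating well above room temperature. And what about the dimethoxymethyl group on C7? The forecaster reasoned that this saturated group could not conjugate with the forming nitrile. It concluded that the group should neither lower nor raise the barrier much. It guessed a figure for the barrier in free energy from these thoughts.

What about the transition state itself? Where should the two breaking bonds stand? The forecaster reasoned that C7-O5 should be stretched a long way, since its cleavage would turn C7 into a nitrile carbon and O5 into an oxygen of carbon dioxide. It expected the longer and softer S8-C6 to stretch in proportion. It guessed a length for each bond on those lines. The forecaster judged that both bonds would be extended by like shares of their starting lengths. It thought that neither fragment would have taken its final shape. The forecaster concluded that the transition state should stand centrally between reactant and products.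

Now you turn to the calculation. One convention comes in here: energies are given in free energy (harmonic, 1 M) at B3LYP-D3(BJ)/def2-SVP in the gas phase, unless something else is named, and a barrier is counted from the minimum at the reactant end of the path. So how high is the climb? The computed path shows a 31.9 kcal/mol barrier in free energy (harmonic, 1 M) above the minimum at the reactant end of the path at B3LYP-D3(BJ)/def2-SVP in the gas phase. The blind forecast of 31.0 kcal/mol for the barrier in free energy (harmonic, 1 M) above the minimum at the reactant end of the path at B3LYP-D3(BJ)/def2-SVP in the gas phase came out 0.9 kcal/mol too low, which counts as a hit. The step as a whole carries a 3.3 kcal/mol reaction energy in free energy (harmonic, 1 M) between the minima at the two ends of the path at B3LYP-D3(BJ)/def2-SVP in the gas phase.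

And the two lengths? Start with the carbon-oxygen bond, where the optimised structures show a C7-O5 distance of 1.36 Å at the reactant end of the path and a C7-O5 distance of 2.01 Å at the transition state. The forecast of 1.95 Å for C7-O5 came out 0.06 Å too short, which counts as a hit. Turn to the sulfur-carbon bond, where the computed geometry has an S8-C6 distance of 1.80 Å at the reactant end of the path and an S8-C6 distance of 2.27 Å at the transition state. The forecast of 2.30 Å for S8-C6 came out 0.03 Å too long, which counts as a hit. Against the forecaster's guess of like shares, though, C7-O5 is extended by a larger share of its starting length than S8-C6 is.

How far have the bonds come, then? You need a yardstick for that: charges are IAO charges and bond orders are Wiberg bond orders in the IAO basis. The saddle point shows a C7-O5 bond order of 0.28 at the transition state and an S8-C6 bond order of 0.48. Beside them stand a C7-N1 bond order of 2.30 and a C6-O5 bond order of 1.56.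

Where does the charge go? On the sulfur you find 0.34 e on S8 at the reactant end of the path and 0.06 e on S8 at the transition state. The ring oxygen has -0.28 e on O5 at the reactant end of the path and -0.41 e on O5 at the transition state. The carbonyl carbon has 0.37 e on C6 at the reactant end of the path and 0.53 e on C6 at the transition state.

Now put the bond orders on a scale of progress. C7-O5 has made 73% of its change in bond order, and S8-C6 has made 54% of its change in bond order. The two breaking bonds have made 64% of their change in bond order on average. At the transition state, C7-O5 is further along than S8-C6. The saddle point also carries a synchronicity of 0.85 at the transition state, and along the path the bonds change in one stage. Now for the look of the transition state: the blind forecast that the transition state would be central does not hold: this is a late transition state. On the same geometries the more reliable ωB97M-V/def2-TZVP puts this step's barrier 7.2 kcal/mol higher than B3LYP-D3(BJ)/def2-SVP does. ωB97M-V/def2-TZVP also gives this step a reaction energy of +11.3 kcal/mol in free energy, though it may overshoot there.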